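The bonds to be made and broken in `C[C:5]#[N+:6][C-:8](c1ccccc1F)[CH:3]=[C:10](C)[CH3:1]>>C/[CH:5]=[N:6]/[C:8](c1ccccc1F)=[CH:3]\[C:10](C)=[CH2:1]` are H1-C5 and H1-C1. The step drawn here, read from left to right, is a [1,6] shift of hydrogen from a methyl group, cis to the dipole on the far carbon of the vinyl group, to the nitrile carbon of a C-vinyl nitrile ylide, giving a 2-azatriene. In the reactant `C[C:5]#[N+:6][C-:8]([CH:3]=[C:10](C)[CH3:1])c1ccccc1F`, C1 is a methyl carbon bearing H1 and two further hydrogens, and it stands on C10 beside a second methyl group. C10 is joined by a double bond to C3, which bears one hydrogen and is bonded to C8. C8 carries the formal negative charge and a fluorophenyl ring with its fluorine ortho to the point of attachment, and it is bonded to N6, which carries the formal positive charge. N6 is joined by a triple bond to C5, which bears a methyl group. H1 passes from C1 to C5, across the chain of atoms C1, C10, C3, C8, N6 and C5. Along that chain, C1-C10 rises to a double bond, C10-C3 drops to a single bond and C3-C8 rises to a double bond. The triple bond between C5 and N6 becomes a double bond. In the product `[CH2:1]=[C:10](C)/[CH:3]=[C:8](\[N:6]=[CH:5]\C)c1ccccc1F`, formally uncharged at every atom, C1 is a methylene end and C5 bears the former H1 beside its methyl group. The geometries come from B3LYP-D3(BJ)/def2-SVP; the barriers, electronic energies in the gas phase, count from the reactant at its lowest located minimum. +1.5 kcal/mol: by so much this step's barrier moves from B3LYP-D3(BJ)/def2-SVP, 11.5 kcal/mol, to B3LYP-D3(BJ)/def2-TZVP, 13.0 kcal/mol. The moves of 166 steps computed alike in its class have the median +1.4 kcal/mol; eight of ten are found in the span from +1.1 kcal/mol to +1.7 kcal/mol: this step lies inside that span. Take what B3LYP-D3(BJ)/def2-SVP gives for the barrier of a next step computed alike, add the class's median, and the result estimates the B3LYP-D3(BJ)/def2-TZVP barrier within an allowance of 0.3 kcal/mol: in eight of ten cases or more a counted step stayed within the allowance. Left as it stands, this step's 11.5 kcal/mol at B3LYP-D3(BJ)/def2-SVP lies 1.5 kcal/mol from its barrier at B3LYP-D3(BJ)/def2-TZVP; adding the median gives 12.9 kcal/mol and leaves 0.1 kcal/mol: within the allowance. The 166 steps counted include this step.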